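The bonds to be made and broken in this step carry their atom labels in the reaction as drawn: `[H]/N=[CH:8]/[N:9](N)N[C:6](O)=[O:5]>>[H]/N=[CH:8]/[O:5][C:6]1(O)N[N:9]1N`. The steps of its class are taken from two public data sets and computed anew: those in which the same pattern of bonds between the same elements forms, breaks and changes in order.

The reactant holds no ring. Its centre is N9, a nitrogen with three neighbours: C8, an amino group, and a second nitrogen that bears one hydrogen and links N9 to C6. C8 carries one hydrogen and a double bond to an imine nitrogen, and that nitrogen bears a hydrogen of its own. C6 holds a hydroxyl group, the linking nitrogen and O5, the oxygen joined to it by a double bond.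

Two bonds form, N9-C6 and C8-O5. One bond breaks, N9-C8. The bond C6-O5 drops to a single bond. The unit made of C8, its hydrogen and its imine nitrogen is bonded to N9 in the reactant and to O5 in the product. At the saddle point the reacting atoms N9, C8, O5 and C6 form a ring of four atoms. The linking nitrogen stays bonded to N9 and to C6 on both sides of the reaction, and the amino group and the hydroxyl group stay where they are drawn.

New in the product is a ring of three atoms, made up of C6, N9 and the linking nitrogen. C6 now bears O5 and its hydroxyl group beside its two ring bonds, and N9 bears the amino group beside its two.

Gas phase, electronic energies, barriers from the minimum at the reactant end of the path; the geometries come from B3LYP-D3(BJ)/def2-SVP. This step's barrier is 92.8 kcal/mol at M06-2X/def2-TZVP and 92.7 kcal/mol at ωB97M-V/def2-TZVP: it moves by -0.1 kcal/mol. Of its class 96 steps are computed alike: for them that move has a median of -0.6 kcal/mol, and eight of ten lie between -2.4 kcal/mol and +0.5 kcal/mol: this step lies inside that span. A next step of this class computed alike: its barrier at M06-2X/def2-TZVP plus the class's median, give or take 1.8 kcal/mol, is what to expect at ωB97M-V/def2-TZVP: it held in eight of ten or more of these steps. For this step the sum is 92.2 kcal/mol and the barrier at ωB97M-V/def2-TZVP 92.7 kcal/mol: 0.5 kcal/mol apart, within the allowance; without the median added the miss is 0.1 kcal/mol; this step is one of the 96 steps counted.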